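`[CH:3]#[N+:1][NH-:8].C[Si](C)(C)[C:5](C)=[CH2:6]>>C[Si](C)(C)[C@@:5]1(C)[CH:3]=[N:1][NH:8][CH2:6]1`

`[CH:3]#[N+:1][NH-:8].C[C:5](C)=[CH2:6]>>C[C:5]1(C)[CH:3]=[N:1][NH:8][CH2:6]1`

One class holds both reactions shown: taken from left to right as drawn, either one is a 1,3-dipolar cycloaddition of a nitrile imine to an alkene.

One group separates the two reactions: C5 bears a trimethylsilyl group in the trimethylsilyl member and a methyl group in the methyl member. The left-hand side of each reaction holds two molecules. The nitrile imine is common to both members: a chain of C3, N1 and N8, with C3 triply bonded to N1, a positive formal charge on N1 and a negative one on N8. The other molecule is the alkene, whose double bond joins C5 to the methylene end C6. The right-hand side holds one molecule, a ring of five atoms: C3, N1, N8, C6 and C5. It has two bonds that the left-hand side lacks, C3-C5 and N8-C6, and both formal charges are gone. C3-N1 drops to a double bond, and C5-C6 drops to a single bond. The changed group stands on C5 on both sides, directly on an atom whose bonds change. On the left, that atom is an alkene carbon; on the right, it is the ring carbon bonded to C3 and C6. Of the atoms of the new bond N8-C6, C6 is next to C5 and N8 is one atom further off.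

Which member has the lower, that is the more negative, reaction energy is said only for differences above 1.0 kcal/mol; neither the level nor the medium changes: each number is a reaction energy at B3LYP-D3(BJ)/def2-SVP in the gas phase; structures are not part of the comparison: reactants and products are those of B3LYP-D3(BJ)/def2-SVP, and so are the harmonic frequencies; right-hand side less left-hand side, taken between the separate, relaxed molecules of the two sides: that is either member's reaction energy; in the free energies the temperature is 298.15 K and each molecule is an ideal gas at 1 atm; where two molecules become one, the free motion of two is traded for vibration in one, and the entropy so lost puts the reaction energy in free energy above the electronic one. The reaction energies in electronic energy are -62.1 kcal/mol (the trimethylsilyl member) and -60.1 kcal/mol (the methyl member): a difference of 2.0 kcal/mol, and the trimethylsilyl member lies lower. Taken in free energy, the reaction energy is -42.9 kcal/mol in the trimethylsilyl member's case and -41.4 kcal/mol in the methyl member's; the trimethylsilyl member's reaction energy is the lower of the two, by 1.5 kcal/mol. On paper, the methyl member's reaction forwards and the trimethylsilyl member's backwards add up to an exchange, whose energy is the methyl member's reaction energy less the trimethylsilyl member's. The trimethylsilyl member's reaction energy shifts by +19.2 kcal/mol between electronic energy and free energy; the methyl member's shifts by +18.7 kcal/mol; the difference was +2.0 kcal/mol and becomes +1.5 kcal/mol: a change of 0.5 kcal/mol. In this class, where 149 pairs of 178 reactions are counted, a pair's difference changes by a median of 0.4 kcal/mol, against 19.2 kcal/mol for a reaction energy alone, both as sizes; in eight pairs out of ten the change is 0.8 kcal/mol or less; 101 pairs can be ranked in electronic energy, and in free energy the ranking is unchanged in 93, reversed in none and lost, as too close, in 8; this pair was itself counted. If the pair is a new one of this class, the difference in electronic energy serves as the estimate in free energy, to within 0.8 kcal/mol eight times out of ten; the lower member stays the lower in 93 of 101 pairs that can be ranked; the 0.4 kcal/mol of a difference compares with 19.2 kcal/mol for a reaction energy on its own: at least double; what is measured is the change of the kind of energy, not the error of the harmonic treatment. This pair's own difference changes by 0.5 kcal/mol between the two settings, within the rule's 0.8 kcal/mol; in electronic energy as in free energy, the lower reaction energy belongs to the trimethylsilyl member.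

How often such an estimate holds was counted on some computed cases of the class; for further cases it may hold less often.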